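Bonds to break in `C[C:8]1(C)[C:5](=O)[O:3][C@@H:4]1c1ccc(C(F)(F)F)cc1>>C[C:8](C)=[C:5]=O.FC(F)(F)c1ccc([CH:4]=[O:3])cc1`: C8-C4 and O3-C5. C8-C5 rises to a double bond and C4-O3 rises to a double bond, so the four-membered ring of the reactant comes apart into two molecules. C8 carries the two methyl groups; C4 carries the hydrogen and the benzene ring with the trifluoromethyl group. The step drawn here, read from left to right, is a [2+2] cycloreversion of a beta-lactone to a ketene and a carbonyl compound.

Note to self on the setup: the saddle point and the minima on both sides were optimised at B3LYP-D3(BJ)/def2-SVP, and each other level here is a single point on those geometries. Open questions: how high is this saddle point above the reactant, how far does that number differ from level to level, and what does the reaction energy come to at each level?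

Barriers are counted from the reactant at its lowest located minimum; unless something else is named they are given in electronic energy, in the gas phase, at B3LYP-D3(BJ)/def2-SVP. The calculation starts from a barrier in electronic energy above the reactant at its lowest located minimum at B3LYP-D3(BJ)/def2-SVP in the gas phase that comes to 52.3 kcal/mol. Moving to another functional on the same basis set brings a barrier in electronic energy above the reactant at its lowest located minimum at PBE0-D3(BJ)/def2-SVP//B3LYP-D3(BJ)/def2-SVP in the gas phase that comes to 58.8 kcal/mol. A third functional on that basis set brings a barrier in electronic energy above the reactant at its lowest located minimum at ωB97X-D/def2-SVP//B3LYP-D3(BJ)/def2-SVP in the gas phase that comes to 63.9 kcal/mol. Keeping this third functional and changing the basis set gives a barrier in electronic energy above the reactant at its lowest located minimum at ωB97X-D/def2-TZVP//B3LYP-D3(BJ)/def2-SVP in the gas phase that comes to 61.4 kcal/mol. One further basis set gives a barrier in electronic energy above the reactant at its lowest located minimum at ωB97X-D/6-311+G(d,p)//B3LYP-D3(BJ)/def2-SVP in the gas phase that comes to 61.8 kcal/mol. The remaining level contributes a barrier in electronic energy above the reactant at its lowest located minimum at M06-2X/def2-TZVP//B3LYP-D3(BJ)/def2-SVP in the gas phase that comes to 58.2 kcal/mol.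

Now the reaction energies, levels in the same sequence. The geometry's own level has a reaction energy of 32.4 kcal/mol in electronic energy between the separate, relaxed molecules of the two sides at B3LYP-D3(BJ)/def2-SVP in the gas phase. Next stand a reaction energy of 40.6 kcal/mol in electronic energy between the separate, relaxed molecules of the two sides at PBE0-D3(BJ)/def2-SVP//B3LYP-D3(BJ)/def2-SVP in the gas phase and a reaction energy of 38.9 kcal/mol in electronic energy between the separate, relaxed molecules of the two sides at ωB97X-D/def2-SVP//B3LYP-D3(BJ)/def2-SVP in the gas phase. The two other basis sets with that third functional give a reaction energy of 33.6 kcal/mol in electronic energy between the separate, relaxed molecules of the two sides at ωB97X-D/def2-TZVP//B3LYP-D3(BJ)/def2-SVP in the gas phase and a reaction energy of 34.6 kcal/mol in electronic energy between the separate, relaxed molecules of the two sides at ωB97X-D/6-311+G(d,p)//B3LYP-D3(BJ)/def2-SVP in the gas phase. The remaining level gives a reaction energy of 32.5 kcal/mol in electronic energy between the separate, relaxed molecules of the two sides at M06-2X/def2-TZVP//B3LYP-D3(BJ)/def2-SVP in the gas phase.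

Back to the barrier, this time as shifts against the level of the geometry, same sequence again. To begin, going from B3LYP-D3(BJ)/def2-SVP to PBE0-D3(BJ)/def2-SVP//B3LYP-D3(BJ)/def2-SVP, in electronic energy in the gas phase, raises the barrier, counted from the reactant at its lowest located minimum, by 6.6 kcal/mol. Next, going from B3LYP-D3(BJ)/def2-SVP to ωB97X-D/def2-SVP//B3LYP-D3(BJ)/def2-SVP, in electronic energy in the gas phase, raises the barrier, counted from the reactant at its lowest located minimum, by 11.6 kcal/mol. With the basis set changed, going from B3LYP-D3(BJ)/def2-SVP to ωB97X-D/def2-TZVP//B3LYP-D3(BJ)/def2-SVP, in electronic energy in the gas phase, raises the barrier, counted from the reactant at its lowest located minimum, by 9.2 kcal/mol. With the further basis set, going from B3LYP-D3(BJ)/def2-SVP to ωB97X-D/6-311+G(d,p)//B3LYP-D3(BJ)/def2-SVP, in electronic energy in the gas phase, raises the barrier, counted from the reactant at its lowest located minimum, by 9.6 kcal/mol. Finally, going from B3LYP-D3(BJ)/def2-SVP to M06-2X/def2-TZVP//B3LYP-D3(BJ)/def2-SVP, in electronic energy in the gas phase, raises the barrier, counted from the reactant at its lowest located minimum, by 5.9 kcal/mol.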